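Let us begin with what stands on the board: `C1CC1[N+:4](=[CH2:8])[O-:6].CO[C:7](C)=[CH2:3]>>CO[C@:7]1(C)[CH2:8][N:4](C2CC2)[O:6][CH2:3]1`. The dipole is `[CH2:8]=[N+:4]([O-:6])C1CC1`, with a cyclopropyl group on N4, two hydrogens on C8 and the formal negative charge on O6. On the alkene `[CH2:3]=[C:7](C)OC`, C7 carries a methyl group and a methoxy group, and C3 is a bare methylene end. Two bonds form, C8-C7 and O6-C3, and the reacting atoms close a ring of five atoms.

We now change one thing. We take the methoxy group off C7 and put a trifluoromethyl group in its place, and the alkene becomes `[CH2:3]=[C:7](C)C(F)(F)F`. The methyl group stays, and the dipole stays. The change sits directly on C7, an atom that takes on a new bond in this step.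

What should this change do? The forecaster reasoned that the methoxy member would have the wrong sense of polarity. It reasoned that O6 and C3 would be two electron-rich ends forced to bond, and that C8 would have to bond to the carbon bearing the methoxy group. The forecaster assumed the trifluoromethyl group would turn C3 into the electrophilic end of the alkene. It expected that to give the right sense of polarity, with negative character at C7 stabilised by the neighbouring group. The forecaster concluded that the trifluoromethyl member would have the lower barrier, and it guessed how wide the gap would be.

Unless something else is named, an energy here is an electronic energy at ωB97M-V/def2-TZVP on geometries from B3LYP-D3(BJ)/def2-SVP in the gas phase and a barrier is counted from the separated molecules. The blind forecast that the trifluoromethyl member would have the lower barrier holds: the barrier in electronic energy above the separated molecules at ωB97M-V/def2-TZVP//B3LYP-D3(BJ)/def2-SVP in the gas phase for the trifluoromethyl member, 12.6 kcal/mol, is lower than that for the methoxy member, 23.2 kcal/mol. As for the size of the gap, the blind forecast of 3.0 kcal/mol for the gap by which the trifluoromethyl member would lie below the other, both barriers taken in electronic energy above the separated molecules at ωB97M-V/def2-TZVP//B3LYP-D3(BJ)/def2-SVP in the gas phase, came out 7.6 kcal/mol too small. Going from one member to the other in the calculation, the barrier in electronic energy above the separated molecules at ωB97M-V/def2-TZVP//B3LYP-D3(BJ)/def2-SVP in the gas phase of the trifluoromethyl member lies 10.6 kcal/mol below that of the methoxy member. Another pair of barriers belongs on the board: the barrier in electronic energy above the separated molecules at B3LYP-D3(BJ)/def2-SVP in the gas phase for the trifluoromethyl member, 7.3 kcal/mol, is lower than that for the methoxy member, 18.0 kcal/mol.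

Now we look at the two saddle points. The bond to ask about now is C8-C7, which forms at the carbon carrying the group we changed. In the optimised structures, C8-C7 at the transition state of the methoxy member, 2.06 Å, is shorter than that bond at the transition state of the trifluoromethyl member, 2.15 Å. Then we turn to O6-C3 at the methylene end, where the calculation has O6-C3 measuring 2.08 Å at the transition state of the methoxy member, and beside it O6-C3 measuring 2.05 Å at the transition state of the trifluoromethyl member.

For how far each bond has come we use one scale: bond orders are Wiberg bond orders in the IAO basis, at B3LYP-D3(BJ)/def2-SVP. On that scale, the mean share of their change in bond order that the two forming bonds have made at the transition state of the methoxy member, 45%, and that at the transition state of the trifluoromethyl member, 42%, are about the same. As for the place on the path, the transition state is central in both members.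

How evenly do the two forming bonds change? The synchronicity at the transition state of the methoxy member, 0.92, is smaller than that at the transition state of the trifluoromethyl member, 1.00. Within the trifluoromethyl member, C8-C7 and O6-C3 are about equally far along at the transition state of the trifluoromethyl member.

Where does the step end? Once the ring has closed, the reaction energy in electronic energy between the separate, relaxed molecules of the two sides at ωB97M-V/def2-TZVP//B3LYP-D3(BJ)/def2-SVP in the gas phase for the trifluoromethyl member, -35.2 kcal/mol, is lower than that for the methoxy member, -27.5 kcal/mol.

Does the C8-C7 distance at the transition state go along with the barrier here?

In this pair the lower barrier in electronic energy above the separated molecules at ωB97M-V/def2-TZVP//B3LYP-D3(BJ)/def2-SVP in the gas phase goes with the longer C8-C7 distance at the transition state.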